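In `CO[C:8](=[CH2:4])[N-:6][N+:5]#[C:9]c1ccc(C(F)(F)F)cc1>>CO[C:8]1=[N:6][N:5]=[C:9](c2ccc(C(F)(F)F)cc2)[CH2:4]1`, C9-C4 forms, and no bond breaks outright. Around that new bond the drawn bonds shift: C8-C4 drops to a single bond, N6-C8 rises to a double bond, and C9-N5, drawn as a triple bond on the left, is drawn as a double bond on the right. The reactant carries a negative formal charge on N6 and a positive one on N5, while the product `CO[C:8]1=[N:6][N:5]=[C:9](c2ccc(C(F)(F)F)cc2)[CH2:4]1` carries neither. C8 bears the methoxy group, and C9 bears the aryl ring with its trifluoromethyl group in the para position. C4 is a methylene carbon on both sides of the arrow. The product holds a five-membered ring with two adjacent nitrogen atoms. As drawn, from left to right, this step is a 1,5-electrocyclisation of an N-vinyl nitrile imine.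

How high is the barrier of this step? How far does its number move from one kind of energy to the next? From which point is it counted? And where does the step lead?

To begin with, here the level is ωB97M-V/def2-TZVP//B3LYP-D3(BJ)/def2-SVP in the gas phase, energies are told in electronic energy and a barrier is measured from the reactant at its lowest located minimum, save where something else is named. The calculation gives the step a barrier of 10.8 kcal/mol at ωB97M-V/def2-TZVP//B3LYP-D3(BJ)/def2-SVP in the gas phase, in electronic energy, above the reactant at its lowest located minimum. Zero-point energy is the next term in the account, and with it the step stands at a barrier of 10.5 kcal/mol at ωB97M-V/def2-TZVP//B3LYP-D3(BJ)/def2-SVP in the gas phase, in electronic energy with zero-point energy, above the reactant at its lowest located minimum. Going from electronic energy to electronic energy with zero-point energy at B3LYP-D3(BJ)/def2-SVP in the gas phase moves the barrier, counted from the reactant at its lowest located minimum, by 0.3 kcal/mol: the two values count as about the same. The next kind of energy brings a barrier of 9.8 kcal/mol at ωB97M-V/def2-TZVP//B3LYP-D3(BJ)/def2-SVP in the gas phase, in enthalpy, above the reactant at its lowest located minimum. Going from electronic energy to enthalpy at B3LYP-D3(BJ)/def2-SVP in the gas phase moves the barrier, counted from the reactant at its lowest located minimum, by 1.0 kcal/mol: the two values count as about the same. Next comes a barrier of 11.1 kcal/mol at ωB97M-V/def2-TZVP//B3LYP-D3(BJ)/def2-SVP in the gas phase, in free energy (harmonic, 1 atm), above the reactant at its lowest located minimum.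

The treatment of low modes after Grimme gives each vibration an entropy between that of a harmonic oscillator and that of a free rotor, closer to the rotor the softer the vibration, and it keeps zero-point energy and enthalpy harmonic. This treatment gives the step a barrier of 10.9 kcal/mol at ωB97M-V/def2-TZVP//B3LYP-D3(BJ)/def2-SVP in the gas phase, in free energy (low modes after Grimme, 1 atm), above the reactant at its lowest located minimum. Going from electronic energy to free energy (low modes after Grimme, 1 atm) at B3LYP-D3(BJ)/def2-SVP in the gas phase moves the barrier, counted from the reactant at its lowest located minimum, by 0.1 kcal/mol: the two values count as about the same. A change of standard state closes the series: the harmonic treatment comes to a barrier of 11.1 kcal/mol at ωB97M-V/def2-TZVP//B3LYP-D3(BJ)/def2-SVP in the gas phase, in free energy (harmonic, 1 M), above the reactant at its lowest located minimum, and the treatment after Grimme comes to a barrier of 10.9 kcal/mol at ωB97M-V/def2-TZVP//B3LYP-D3(BJ)/def2-SVP in the gas phase, in free energy (low modes after Grimme, 1 M), above the reactant at its lowest located minimum.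

From where is the barrier counted? As drawn, `C=C([N-][N+]#Cc1ccc(C(F)(F)F)cc1)OC` is one molecule, so no pair of partners and no complex enter the count. The barriers above all start from the zero named at the outset. The path has a starting point of its own, and from there the calculation finds a barrier of 10.8 kcal/mol at ωB97M-V/def2-TZVP//B3LYP-D3(BJ)/def2-SVP in the gas phase, in electronic energy, above the minimum at the reactant end of the path.

The step ends with a -57.9 kcal/mol reaction energy at ωB97M-V/def2-TZVP//B3LYP-D3(BJ)/def2-SVP in the gas phase, in electronic energy, between the minima at the two ends of the path. The step also shows a -46.4 kcal/mol reaction energy at B3LYP-D3(BJ)/def2-SVP in the gas phase, in electronic energy, between the minima at the two ends of the path.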